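Two bonds change in `C[N:6](C)[CH2:3]C#N>>C[NH+:6](C)[CH-:3]C#N`: N6-H3 forms and C3-H3 breaks. The hydrogen H3 leaves the methylene carbon C3 of `C[N:6](C)[CH2:3]C#N` and arrives on the neighbouring amine nitrogen N6, giving `C[NH+:6](C)[CH-:3]C#N`, drawn with a positive formal charge on N6 and a negative one on C3. C3 bears the cyano group; N6 bears two methyl groups. C3 and N6 are directly bonded, so the migrating hydrogen and its two partners close a ring of three atoms at the saddle point.

The drawn structures leave several matters open. How closely is H3 held by each of its partners as it crosses? Does charge already build up on C3 at that point? Where between the two minima does the saddle point lie, and what does the shift cost?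

On the geometry, obtained at B3LYP-D3(BJ)/def2-SVP, the starting structure has a C3-H3 distance of 1.10 Å at the reactant end of the path. The saddle point shows N6-H3 at 1.18 Å and C3-H3 at 1.38 Å at the transition state, and the finished ammonium centre has an N6-H3 distance of 1.03 Å at the product end of the path. The bond orders address the same question: the Wiberg bond order (IAO basis) of N6-H3 at the transition state, 0.49, is larger than that of C3-H3, 0.36. In terms of progress, N6-H3 has come 57% of the way from its reactant to its product Wiberg bond order at the transition state, and C3-H3 has come 61% of the way from its reactant to its product Wiberg bond order.

As for the charge, the calculation gives an IAO charge of -0.16 e on C3 at the reactant end of the path, to be set beside an IAO charge of -0.40 e on C3 at the transition state. The migrating hydrogen carries an IAO charge of 0.32 e on H3.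

Regarding position and shape, this is a central transition state, and the path runs in one stage.

There remains the cost. Energies refer to B3LYP/def2-SVP in the gas phase, and they are estimates of this model only. This level gives a barrier of 65.3 kcal/mol in electronic energy above the minimum at the reactant end of the path at B3LYP/def2-SVP//B3LYP-D3(BJ)/def2-SVP in the gas phase. The step ends at a reaction energy of 41.0 kcal/mol in electronic energy between the minima at the two ends of the path at B3LYP/def2-SVP//B3LYP-D3(BJ)/def2-SVP in the gas phase.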